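The reactant `COC[C:1]1=[C:4](C)[CH2:8][S:3](=O)(=O)[CH2:5]1` is a five-membered ring in which a sulfonyl group, S3 with its two oxygens, stands between two methylene carbons, C5 and C8. C5 is bonded to C1 and C8 to C4, and C1 and C4 share the ring's double bond. C1 carries a methoxymethyl group, C4 a methyl group. Across the reaction `COC[C:1]1=[C:4](C)[CH2:8][S:3](=O)(=O)[CH2:5]1>>COC[C:1]([C:4](C)=[CH2:8])=[CH2:5].O=[S:3]=O`, the ring gives up sulfur dioxide, `O=[S:3]=O`, and leaves the open-chain diene `[CH2:8]=[C:4](C)[C:1](=[CH2:5])COC`. C8-S3 and C5-S3 break. C8-C4 rises to a double bond, C1-C5 rises to a double bond, and C4-C1 drops to a single bond. All five changes belong to the same step.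

The saddle point of this step and the minima on both sides were optimised at B3LYP-D3(BJ)/def2-SVP in the gas phase, and every other level here is a single point on those structures. How high does the saddle point lie at the level that produced it? What do the other levels give for the same saddle point? By how much does each differ from the geometry's own level?

For the energies, what follows is electronic energy at B3LYP-D3(BJ)/def2-SVP in the gas phase wherever nothing else is named, with each barrier counted from the reactant at its lowest located minimum. The geometry's own level yields a barrier of 21.9 kcal/mol in electronic energy above the reactant at its lowest located minimum at B3LYP-D3(BJ)/def2-SVP in the gas phase. The next level keeps the functional and changes the basis set, and the calculation there finds a barrier of 24.9 kcal/mol in electronic energy above the reactant at its lowest located minimum at B3LYP-D3(BJ)/6-31G(d)//B3LYP-D3(BJ)/def2-SVP in the gas phase. A second functional, on another basis set again, brings a barrier of 33.8 kcal/mol in electronic energy above the reactant at its lowest located minimum at M06-2X/def2-TZVP//B3LYP-D3(BJ)/def2-SVP in the gas phase. The last level, a third functional on that same basis set, yields a barrier of 36.6 kcal/mol in electronic energy above the reactant at its lowest located minimum at ωB97X-D/def2-TZVP//B3LYP-D3(BJ)/def2-SVP in the gas phase.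

How does the ring stand in energy against the diene and sulfur dioxide? The geometry's own level has an 11.3 kcal/mol reaction energy in electronic energy between the separate, relaxed molecules of the two sides at B3LYP-D3(BJ)/def2-SVP in the gas phase. With the basis set changed, the computed value is a 14.5 kcal/mol reaction energy in electronic energy between the separate, relaxed molecules of the two sides at B3LYP-D3(BJ)/6-31G(d)//B3LYP-D3(BJ)/def2-SVP in the gas phase. The second functional yields an 18.9 kcal/mol reaction energy in electronic energy between the separate, relaxed molecules of the two sides at M06-2X/def2-TZVP//B3LYP-D3(BJ)/def2-SVP in the gas phase, and the third a 20.1 kcal/mol reaction energy in electronic energy between the separate, relaxed molecules of the two sides at ωB97X-D/def2-TZVP//B3LYP-D3(BJ)/def2-SVP in the gas phase.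

Each barrier can now be set beside that of the geometry's own level, in the same order of levels. With the basis set exchanged, going from B3LYP-D3(BJ)/def2-SVP to B3LYP-D3(BJ)/6-31G(d)//B3LYP-D3(BJ)/def2-SVP, in electronic energy in the gas phase, raises the barrier, counted from the reactant at its lowest located minimum, by 3.0 kcal/mol. With the second functional, going from B3LYP-D3(BJ)/def2-SVP to M06-2X/def2-TZVP//B3LYP-D3(BJ)/def2-SVP, in electronic energy in the gas phase, raises the barrier, counted from the reactant at its lowest located minimum, by 12.0 kcal/mol. With the third, going from B3LYP-D3(BJ)/def2-SVP to ωB97X-D/def2-TZVP//B3LYP-D3(BJ)/def2-SVP, in electronic energy in the gas phase, raises the barrier, counted from the reactant at its lowest located minimum, by 14.7 kcal/mol.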